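First thought on seeing `[H]/[N:7]=[C:8](\C=C)[CH:9]([C:5]#C)[NH2:4]` next to `[H]/[N:4]=[CH:9]/[C:8](C=C)([C:5]#C)[NH2:7]`: the forecaster pictured the ethynyl carbon C5 hopping from C9 to the neighbouring C8 while H4 crosses from N4 to N7 in the same event. To the forecaster the imine and the amine would simply swap places. The forecaster reasoned that the alkyne carbon could bridge C9 and C8 at once, so it expected both carbon-carbon contacts to be stretched partial bonds at the saddle point. The bond to C9 was guessed to be a touch shorter than the bond to C8. On the barrier, the forecaster argued that a neutral closed-shell shift with no open cationic centre should cost a lot, and that tying the hydrogen transfer into the same geometry should make it costlier than an ordinary tautomerisation. On the position, the forecaster thought the conjugation given up by the imine would be roughly balanced by the more substituted carbon on the product side. With the two ends that close in energy, it reasoned that the transition state should be central.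

For my own bookkeeping, straight off the drawings: C8-C5 forms, N7-H4 forms, C9-C5 breaks, N4-H4 breaks. C9-N4 rises to a double bond, and C8-N7 drops to a single bond. The reacting atoms form a ring of six atoms at the transition state.

Now the computed geometry, starting with the migrating carbon. At the start the optimised structure has C9-C5 measuring 1.48 Å at the reactant end of the path, and at the saddle point it has C9-C5 measuring 1.75 Å at the transition state. The forecast of 1.90 Å for C9-C5 is 0.15 Å longer than the calculated value and counts as a hit. On the receiving side the calculation finds C8-C5 measuring 2.03 Å, on the way to C8-C5 measuring 1.48 Å at the product end of the path. For this contact, the blind forecast of 1.95 Å for C8-C5 at the transition state is 0.08 Å shorter than the calculated value and counts as a hit. The hydrogen is the other thing to look at: the saddle point shows N7-H4 measuring 1.04 Å and N4-H4 measuring 1.89 Å.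

How far has each bond come? A note on terms: by bond order is meant the Wiberg bond order in the IAO basis, by charge the IAO charge, at B3LYP-D3(BJ)/def2-SVP. For the hydrogen pair, N4-H4 stands at 91% of its change in bond order at the transition state, and N7-H4 stands at 88% of its change in bond order. For the carbon pair, C9-C5 stands at 45% of its change in bond order, and C8-C5 stands at 29% of its change in bond order. Over all of them, the four forming and breaking bonds have made 63% of their change in bond order on average. Where the saddle point lies on the path: the blind forecast that the transition state would be central does not hold: the saddle point is late. The motion across the top comes with a single imaginary frequency of 489i cm-1, and C9-C5 makes up 60% of the stretching of the four forming and breaking bonds in the imaginary mode.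

Energies at the end. Convention: what follows is electronic energy at M06-2X/def2-TZVP on geometries from B3LYP-D3(BJ)/def2-SVP in the gas phase wherever nothing else is named, with each barrier counted from the minimum at the reactant end of the path. End to end the calculation gives a reaction energy of 3.8 kcal/mol in electronic energy between the minima at the two ends of the path at M06-2X/def2-TZVP//B3LYP-D3(BJ)/def2-SVP in the gas phase. At this level the step is more uphill than the rough balance that the forecaster expected. The climb to the saddle point is a barrier in electronic energy above the minimum at the reactant end of the path at M06-2X/def2-TZVP//B3LYP-D3(BJ)/def2-SVP in the gas phase that comes to 54.6 kcal/mol. The blind forecast of 48.0 kcal/mol for the barrier in electronic energy above the minimum at the reactant end of the path at M06-2X/def2-TZVP//B3LYP-D3(BJ)/def2-SVP in the gas phase lies 6.6 kcal/mol under the calculated value.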